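`CC[c:2]1o[cH:7][cH:9][cH:4]1.CC/[CH:5]=[N:3]/C`

What does trading the ethyl group on C2 for an acetamido group do to this cycloaddition, at its barrier and at its two new bonds?

The ethyl member runs as `CC[c:2]1o[cH:7][cH:9][cH:4]1.CC/[CH:5]=[N:3]/C>>CC[C@@:2]12O[C@@H:7]([CH:9]=[CH:4]1)[C@@H:5](CC)[N:3]2C`. The acetamido member starts from `CC(=O)N[c:2]1[cH:4][cH:9][cH:7]o1` and meets the same imine, `CC/[CH:5]=[N:3]/C`, to give `CC[C@@H:5]1[C@@H:7]2[CH:9]=[CH:4][C@@:2](NC(C)=O)(O2)[N:3]1C`. In both, two bonds form: C2-N3 and C7-C5. C5-N3 drops to a single bond, and C9-C4 rises to a double bond. The group that changes stands on C2, an atom that gains a bond, and C7 lies across the ring oxygen from it. Two questions are open: how far does the barrier move, and does the change reach the transition state at C2-N3, at C7-C5, or at both?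

How high is the barrier in each member? Energies are given in electronic energy at ωB97M-V/def2-TZVP//B3LYP-D3(BJ)/def2-SVP in the gas phase and a barrier is counted from the separated molecules, unless something else is named. For this pair, going from the ethyl member to the acetamido member lowers the barrier in electronic energy above the separated molecules at ωB97M-V/def2-TZVP//B3LYP-D3(BJ)/def2-SVP in the gas phase by 2.4 kcal/mol, from 31.2 kcal/mol to 28.8 kcal/mol.

What do the two transition states look like? For that, by bond order is meant the Wiberg bond order in the IAO basis, by charge the IAO charge, at B3LYP-D3(BJ)/def2-SVP. Begin at the changed atom, with the two ends of C2-N3. The charge on C2 at the transition state of the acetamido member, 0.32 e, is more positive than that at the transition state of the ethyl member, 0.25 e. At its partner atom, the charge on N3 at the transition state of the ethyl member, -0.36 e, is more positive than that at the transition state of the acetamido member, -0.39 e.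

Which of the two new bonds has come further in each member? At the transition state of the ethyl member, C7-C5 is further along than C2-N3, and at the transition state of the acetamido member, C7-C5 is further along than C2-N3.

How evenly do the bonds change? The synchronicity at the transition state of the ethyl member, 0.76, is larger than that at the transition state of the acetamido member, 0.67.

And the step as a whole, with the charges at C7 and C5 counted in? The two members are about the same in the mean share of their change in bond order that the two forming bonds have made, the charge on C7 and the charge on C5, all at the transition state, and the transition state is central in both members.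

Where does the step end? On the product side, the reaction energy in electronic energy between the separate, relaxed molecules of the two sides at ωB97M-V/def2-TZVP//B3LYP-D3(BJ)/def2-SVP in the gas phase for the ethyl member, -2.0 kcal/mol, is higher than that for the acetamido member, -3.9 kcal/mol.

How does the barrier look at the level of the geometry itself? The barrier in electronic energy above the separated molecules at B3LYP-D3(BJ)/def2-SVP in the gas phase for the acetamido member, 25.6 kcal/mol, is lower than that for the ethyl member, 28.5 kcal/mol.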